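What could the forecaster see, and what could it not? It could see structures and a list of the bonds that change, and it could see no number from any calculation.

The reactant is `O=[C:3]1[O:4][CH2:5][CH:9]=[CH:6][C@@H:2]1C1CC1`. Going round its six-membered ring, one meets C3, which carries the carbonyl oxygen, then O4, C5, C9, C6 and C2, with a double bond between C6 and C9. The cyclopropyl group stands on C2. The products are `O=[C:3]=[O:4]` and the diene `[CH2:5]=[CH:9]/[CH:6]=[CH:2]\C1CC1`. Two bonds break, C2-C3 and C5-O4. C2-C6 and C9-C5 each gain double-bond character, O4-C3 rises to a double bond, and C6-C9 drops to a single bond.

What can a reader make of that with no energies at hand? The forecaster pictured the ring opening in one pericyclic event, the reverse of a cycloaddition. It reasoned that both breaking bonds would be long at the saddle point. It argued that the cyclopropyl group should ease the cleavage at C2 through its bent bonds. It thought the allylic C5-O4 would be weakened by less. From these two points one would expect C2-C3 to be stretched noticeably beyond C5-O4. The forecaster reasoned that the barrier would be the price of stretching two sigma bonds in a pericyclic framework. It expected a height in the range of thermal cycloreversions that need strong heating. The saddle point should be central on the path, neither reactant-like nor product-like.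

A sceptic now asks what each of these claims needs. A height needs a reference and a method. Unless something else is named, an energy here is an electronic energy at ωB97M-V/def2-TZVP on geometries from B3LYP-D3(BJ)/def2-SVP in the gas phase, and a barrier is counted from the minimum at the reactant end of the path. How do the two ends of the path compare? The step carries a -1.5 kcal/mol reaction energy in electronic energy between the minima at the two ends of the path at ωB97M-V/def2-TZVP//B3LYP-D3(BJ)/def2-SVP in the gas phase. How high is the pass between them, level by level? The barrier in electronic energy above the minimum at the reactant end of the path in the gas phase, always with the saddle point and the minima on both sides as optimised at B3LYP-D3(BJ)/def2-SVP, comes to 43.1 kcal/mol at B3LYP-D3(BJ)/def2-SVP, 41.7 kcal/mol at B3LYP-D3(BJ)/6-31G(d), 40.5 kcal/mol at B3LYP-D3(BJ)/def2-TZVP, 50.9 kcal/mol at ωB97X-D/def2-SVP and 49.1 kcal/mol at ωB97M-V/def2-TZVP. The blind forecast of 38.0 kcal/mol for the barrier in electronic energy above the minimum at the reactant end of the path at ωB97M-V/def2-TZVP//B3LYP-D3(BJ)/def2-SVP in the gas phase came out 11.1 kcal/mol too low.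

The lengths come next, bond by bond. How far is C2-C3 stretched at the saddle point? The ring begins with a C2-C3 distance of 1.53 Å at the reactant end of the path, and the saddle point has a C2-C3 distance of 1.80 Å at the transition state. The forecast of 2.25 Å for C2-C3 came out 0.45 Å too long. What about the carbon-oxygen bond on the other side of the ring? The same two points on the path give a C5-O4 distance of 1.43 Å at the reactant end of the path and a C5-O4 distance of 2.14 Å at the transition state. The forecast of 2.05 Å for C5-O4 came out 0.09 Å too short, which counts as a hit. The expectation that C2-C3 would be stretched beyond C5-O4 does not hold: C5-O4 is the more stretched of the two.

How much bonding remains at those distances needs a measure of its own. Bond orders are Wiberg bond orders in the IAO basis and charges are IAO charges, at B3LYP-D3(BJ)/def2-SVP. For the two breaking bonds, the bond order of C2-C3 at the transition state, 0.59, is larger than that of C5-O4, 0.31. Elsewhere in the ring the saddle point has a bond order of 1.27 for C2-C6 at the transition state, a bond order of 1.47 for C9-C5 and a bond order of 1.53 for O4-C3. The former double bond carries a bond order of 1.44 for C6-C9.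

Does the path pause anywhere on the way? The path has a single stage. Which of the two breaking bonds moves sooner? Along the path C5-O4 changes before C2-C3. How far has each one come at the saddle point? C2-C3 has made 38% of its change in bond order at the transition state, and C5-O4 has made 67% of its change in bond order. What remains is the place of the saddle point on the path. The two breaking bonds have made 53% of their change in bond order on average. The blind forecast that the transition state would be central holds: the saddle point is central.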